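A: Start with what the forecaster could see. It could see the structures, the bonds that change, the level and the medium, but it could see no number of the calculation.

B: Which structures?

A: This step, with the reacting atoms labelled: `CCOC(=O)[C@H]1[C@H](C)[C@H:2]2[CH:9]=[CH:8][C@@H:4]1[N:6]=[N:7]2>>CCOC(=O)[C@H]1[C@H](C)[CH:2]=[CH:9][CH:8]=[CH:4]1.[N:7]#[N:6]`.

B: Read it off for me.

A: The reactant is a bridged bicycle. Its carbon ring runs from C2 through C9 and C8 to C4, and on through the two substituted carbons. C2 and C4 are bridged by N7 and N6, with a double bond between the two nitrogens, and a second double bond joins C8 and C9. The ester group stands on the ring carbon bonded to C4, and the methyl group stands on the ring carbon bonded to C2.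

B: What must change?

A: C2-N7 and N6-C4 break. C2-C9 and C4-C8 rise to double bonds, C8-C9 drops to a single bond, N6-N7 rises to a triple bond, and the two nitrogens leave as dinitrogen.

A: The step drawn here, read from left to right, is a retro-Diels-Alder loss of dinitrogen from the bridged adduct of an azine and an alkene or allene.

B: How did the forecaster reason from that drawing?

A: The forecaster reasoned that a six-electron cyclic array was already in place. It argued that a diene would be born in the ring and that an exceptionally stable small molecule would leave. It judged the driving force to be very large.

B: What did that imply for the saddle point?

A: It expected the saddle point to come early, with the carbon-nitrogen bonds stretched but still unsevered.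

B: Would the two breaking bonds differ?

A: The forecaster thought the ester and methyl groups would have small electronic effects. It expected the ester carbon to be slightly electron-poor, and it inferred that N6-C4 would stretch a little further than C2-N7.

B: What did it commit to in the end?

A: The forecaster concluded with one figure for the barrier, one length for each breaking bond and an early transition state.

B: Then the height. What comes out?

A: Unless something else is named, an energy here is a free energy (low modes after Grimme, 1 atm) at ωB97M-V/def2-TZVP on geometries from B3LYP-D3(BJ)/def2-SVP in the gas phase and a barrier is counted from the minimum at the reactant end of the path. One set of structures, the saddle point and the minima on both sides as optimised at B3LYP-D3(BJ)/def2-SVP, gives a barrier in free energy (low modes after Grimme, 1 atm) above the minimum at the reactant end of the path in the gas phase of 4.7 kcal/mol at B3LYP-D3(BJ)/def2-SVP, 3.5 kcal/mol at B3LYP-D3(BJ)/def2-TZVP, 9.7 kcal/mol at ωB97X-D/def2-SVP, 8.4 kcal/mol at ωB97X-D/def2-TZVP and 8.2 kcal/mol at ωB97M-V/def2-TZVP. The blind forecast of 22.0 kcal/mol for the barrier in free energy (low modes after Grimme, 1 atm) above the minimum at the reactant end of the path at ωB97M-V/def2-TZVP//B3LYP-D3(BJ)/def2-SVP in the gas phase came out 13.8 kcal/mol too high.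

B: And the energy of the whole step?

A: The calculation arrives at a -45.4 kcal/mol reaction energy at ωB97M-V/def2-TZVP//B3LYP-D3(BJ)/def2-SVP in the gas phase, in free energy (low modes after Grimme, 1 atm), between the minima at the two ends of the path.

B: Now the lengths. What happens to C2-N7?

A: The path opens with C2-N7 measuring 1.52 Å at the reactant end of the path. The optimised transition state has C2-N7 measuring 1.81 Å at the transition state. The forecast of 2.05 Å for C2-N7 came out 0.24 Å too long.

B: And N6-C4?

A: That bond opens with N6-C4 measuring 1.52 Å at the reactant end of the path, and the transition state has N6-C4 measuring 1.83 Å at the transition state. The forecast of 2.12 Å for N6-C4 came out 0.29 Å too long.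

B: What do the bond orders say?

A: Bond orders are Wiberg bond orders in the IAO basis and charges are IAO charges, at B3LYP-D3(BJ)/def2-SVP. The transition state carries a C2-N7 bond order of 0.60 at the transition state and an N6-C4 bond order of 0.59.

B: And the bonds whose order is shifting inside the ring?

A: There the transition state has a C2-C9 bond order of 1.24, a C4-C8 bond order of 1.25 and a C8-C9 bond order of 1.60. The nitrogen pair carries an N7-N6 bond order of 2.32.

B: What shape has the path, and how far have the breaking bonds come?

A: The path has a single stage, and along the path N6-C4 and C2-N7 change together. C2-N7 stands at 36% of its change in bond order at the transition state, and N6-C4 stands at 37% of its change in bond order. At the transition state, N6-C4 and C2-N7 are about equally far along. The blind forecast that the transition state would be early holds: this is an early transition state.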